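For the step `C[O:3][C@@:2](C)(O)/[N:1]=[CH:8]\O>>C[O:3][C@@H:8](O)/[N:1]=[C:2](\C)O`, how high is the barrier, and how much does that number depend on the level of theory?

Begin with the bonds. The new bond is C8-O3, and C2-O3 is lost. Alongside them, C8-N1 drops to a single bond and C2-N1 rises to a double bond. Now read the two sides of the arrow. On the left, C2 carries the methoxy oxygen O3, a methyl group, a hydroxyl group and N1, while C8 carries a hydrogen and a hydroxyl group. On the right, O3 stands on C8, next to that hydrogen and hydroxyl group, and C2 keeps its methyl and hydroxyl groups. N1 lies between the two carbons on both sides, so the methoxy group moves from one neighbour of N1 to the other. At the saddle point the reacting atoms O3, C2, N1 and C8 form a ring of four atoms.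

The saddle point and the minima on both sides were optimised at B3LYP-D3(BJ)/def2-SVP, in the gas phase. Every other level in this answer is a single point on those structures. That leaves two open questions. How high is the barrier at the geometry's own level? And what number does each of the other levels give for the same saddle point and the same two minima?

For the numbers that come now, unless something else is named, an energy here is an electronic energy at B3LYP-D3(BJ)/def2-SVP in the gas phase, and a barrier is counted from the minimum at the reactant end of the path. The calculation gives a 46.6 kcal/mol barrier in electronic energy above the minimum at the reactant end of the path at B3LYP-D3(BJ)/def2-SVP in the gas phase. For the two ends of the step there is a reaction energy in electronic energy between the minima at the two ends of the path at B3LYP-D3(BJ)/def2-SVP in the gas phase that comes to -5.5 kcal/mol.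

Take next B3LYP/def2-SVP, which has the same basis set as the geometry's own level. Its single point gives a 47.3 kcal/mol barrier in electronic energy above the minimum at the reactant end of the path at B3LYP/def2-SVP//B3LYP-D3(BJ)/def2-SVP in the gas phase. The two ends of the step come out with a reaction energy in electronic energy between the minima at the two ends of the path at B3LYP/def2-SVP//B3LYP-D3(BJ)/def2-SVP in the gas phase that comes to -6.0 kcal/mol. What does that amount to as a shift? In electronic energy in the gas phase, the change from B3LYP-D3(BJ)/def2-SVP to B3LYP/def2-SVP//B3LYP-D3(BJ)/def2-SVP moves the barrier, counted from the minimum at the reactant end of the path, by 0.7 kcal/mol, which counts as about the same.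

Then come the two levels that share the other basis set, one functional after the other. With M06-2X/def2-TZVP, the saddle point lies at a 54.6 kcal/mol barrier in electronic energy above the minimum at the reactant end of the path at M06-2X/def2-TZVP//B3LYP-D3(BJ)/def2-SVP in the gas phase. The two minima are separated by a reaction energy in electronic energy between the minima at the two ends of the path at M06-2X/def2-TZVP//B3LYP-D3(BJ)/def2-SVP in the gas phase that comes to -5.3 kcal/mol. As a shift, in electronic energy in the gas phase, the change from B3LYP-D3(BJ)/def2-SVP to M06-2X/def2-TZVP//B3LYP-D3(BJ)/def2-SVP raises the barrier, counted from the minimum at the reactant end of the path, by 8.0 kcal/mol.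

The last single point, on the same structures, arrives at a 50.8 kcal/mol barrier in electronic energy above the minimum at the reactant end of the path at ωB97M-V/def2-TZVP//B3LYP-D3(BJ)/def2-SVP in the gas phase. The ends of the step are separated by a reaction energy in electronic energy between the minima at the two ends of the path at ωB97M-V/def2-TZVP//B3LYP-D3(BJ)/def2-SVP in the gas phase that comes to -5.2 kcal/mol. Put as a shift once more, in electronic energy in the gas phase, the change from B3LYP-D3(BJ)/def2-SVP to ωB97M-V/def2-TZVP//B3LYP-D3(BJ)/def2-SVP raises the barrier, counted from the minimum at the reactant end of the path, by 4.2 kcal/mol.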